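The groups on and next to the reacting atoms can be read straight from the drawing, `C[C@H](Cl)[CH:4]=[O+:1][BH3-:3]>>C[C@H](Cl)[CH2:4][O:1][BH2:3]`: a carbon bearing chlorine stands beside C4, and three hydrogens sit on B3. As drawn, from left to right, this step is a hydride shift from boron to carbon in the Lewis adduct of a borane and a carbonyl compound. On the left, C4 carries one hydrogen and is joined by a double bond to O1. The carbon next to C4 bears a chlorine atom, a methyl group and a hydrogen, and it is drawn as a stereocentre. O1 carries a formal positive charge and is bonded to both C4 and B3. B3 carries a formal negative charge and three hydrogens, and H3 is the one among them that moves. The two formal charges stand on neighbouring atoms, so the molecule as a whole is neutral. B3 and C4 have O1 between them, and no bond is drawn between the two.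

On the right, C4 carries two hydrogens, the former H3 and the one it already had, and is now a methylene group joined by a single bond to O1. B3 carries the two remaining hydrogens and O1, and neither B3 nor O1 has a formal charge. The carbon bearing chlorine appears with the same groups and the same stereo mark on both sides, and none of its bonds is drawn as changing.

The drawn changes are few and can be named one by one. H3-C4 forms, a new bond to the carbon of the former double bond. B3-H3 breaks. C4-O1 drops to a single bond. B3-O1 is drawn single on both sides. In terms of attached atoms, C4 goes from three to four and B3 from four to three, while O1 has two on both sides. Of the hydrogens, H3 alone changes its partner: the other two on B3 remain there, and the hydrogen already on C4 remains on C4.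

Counted from the minimum at the reactant end of the path, the energies are electronic, at B3LYP-D3(BJ)/def2-SVP in the gas phase; how far a bond has come is measured by the share made of its change in Wiberg bond order from end to end of the path. 15.0 kcal/mol up to the saddle point, -41.9 kcal/mol from end to end of the path. The saddle point in numbers: H3-C4 2.07 Å (bond order 0.07) and B3-H3 1.24 Å (bond order 0.87). On the mean the two forming and breaking bonds have come 7% of their way at the saddle point; the 238 steps of its class computed alike show a median of 9%, eight of ten between 5% and 13%: this step lies inside that span. Halved at the median of their reaction energies, -37.7 kcal/mol, these steps show a median of 11% at the saddle points of the more downhill half and of 8% in the other half: 3 points apart, the more downhill half the further along, but step by step the tie is weak (a correlation of -0.25 between reaction energy and progress; short of -0.50): in this class the two halves do not part clearly; this step is of the more downhill half. Beside two other classes computed alike, from the most downhill on, each with its median reaction energy and the median of how far the bonds have come at its saddle points: this step's own class, 238 steps: -37.7 kcal/mol, 9%; 144 steps of the kind a Chapman rearrangement: -18.8 kcal/mol, 46%; 276 steps of the kind a retro-hetero-Diels-Alder loss of sulfur dioxide from a sultine to a diene: +7.3 kcal/mol, 55%. On a next step of this step's class allow for 4 points to either side of the class's median: eight of ten or more of its steps lie within that.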